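`CC[N:6]=[N+:3]=[N-:5].COC(=O)CC[C:7]#[CH:8]>>CC[n:6]1[n:3][n:5][cH:8][c:7]1CCC(=O)OC`

`CC[N:6]=[N+:3]=[N-:5].COCC[C:7]#[CH:8]>>CC[n:6]1[n:3][n:5][cH:8][c:7]1CCOC`

The two reactions drawn here belong to one class: read from left to right, each is a 1,3-dipolar cycloaddition of an azide to an alkyne.

One group is swapped between the two alkynes: the (methoxycarbonyl)methyl member carries a (methoxycarbonyl)methyl group where the methoxymethyl member carries a methoxymethyl group. The rest of the drawing is shared. In both reactions the azide is ethyl azide, a chain of three nitrogens, N6, N3 and N5, with the ethyl group on N6. Each alkyne is terminal: C8 is the end carbon and carries a hydrogen, and C7 carries the side chain. That chain starts with a methylene on C7, and the changed group hangs on that methylene. The changed group therefore sits on neither reacting carbon and next to neither: one methylene stands between it and C7. The side chain of the (methoxycarbonyl)methyl member ends in a methyl ester, that of the methoxymethyl member in a methyl ether. Two bonds form, N6-C7 and N5-C8, and they close a ring of five atoms. No atom leaves either molecule: N6-N3, N3-N5 and C7-C8 all remain as bonds of the ring. Each product is a triazole with the ethyl group on N6, the side chain on C7 and the hydrogen on C8.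

Electronic energy and the gas phase apply to every barrier here; the two barriers have the same kind of zero: the separated molecules; two barriers that lie 1.0 kcal/mol or less apart count as too close to call; the energies at both levels rest on the geometries optimised at B3LYP-D3(BJ)/def2-SVP. At B3LYP-D3(BJ)/def2-SVP, the (methoxycarbonyl)methyl member has a barrier of 12.6 kcal/mol and the methoxymethyl member one of 14.4 kcal/mol: the (methoxycarbonyl)methyl member has the lower barrier, by 1.8 kcal/mol. For the (methoxycarbonyl)methyl member the barrier at ωB97M-V/def2-TZVP is 19.2 kcal/mol, for the methoxymethyl member it is 20.7 kcal/mol; the (methoxycarbonyl)methyl member's is the lower by 1.5 kcal/mol. The (methoxycarbonyl)methyl member's barrier moves by +6.6 kcal/mol from B3LYP-D3(BJ)/def2-SVP to ωB97M-V/def2-TZVP, the methoxymethyl member's by +6.3 kcal/mol; the methoxymethyl member's barrier less the (methoxycarbonyl)methyl member's makes a gap of +1.8 kcal/mol before the change and of +1.5 kcal/mol after, a move of 0.3 kcal/mol. Over 420 counted pairs, made of 327 reactions of this class, 6.0 kcal/mol is the median size of a barrier's move and 0.4 kcal/mol that of a gap's; eight of ten gaps move by 0.7 kcal/mol or less; among the 226 pairs with a called gap at B3LYP-D3(BJ)/def2-SVP the order is the same at ωB97M-V/def2-TZVP for 192, the other way round for 1 and too close to call for 33; this pair is one of those counted. As for a further pair of this class, the gap at B3LYP-D3(BJ)/def2-SVP stands for the gap at ωB97M-V/def2-TZVP, give or take 0.7 kcal/mol in eight cases of ten; a single barrier is another matter: its median move, 6.0 kcal/mol, is at least twice the gap's, 0.4 kcal/mol; these numbers leave aside how near either level comes to the truth. This pair's gap moves by 0.3 kcal/mol, within the allowance of 0.7 kcal/mol; the (methoxycarbonyl)methyl member has the lower barrier at B3LYP-D3(BJ)/def2-SVP and at ωB97M-V/def2-TZVP alike: the order holds.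

How often such an estimate holds was counted on some computed cases of the class; for further cases it may hold less often.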